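On seeing the two acids side by side, the forecaster thought of a swap of substituents between two carbonyl carbons. The structures as drawn set the frame. Partner A is `C[C:1](=O)[OH:8]`, which bears C1 and O8, and partner B is `[NH2:4][C:7](=O)O`, which bears N4 and C7. In the labelled reaction `C[C:1](=O)[OH:8].O=[C:7](O)[NH2:4]>>C[C:1](=O)[NH2:4].O=[C:7](O)[OH:8]`, the hydroxyl oxygen O8 leaves the acetyl carbon C1 for the carbamic carbon C7, and the amino nitrogen N4 goes the opposite way. Four bonds change in the same step: C1-N4 forms, O8-C7 forms, C1-O8 breaks, and C7-N4 breaks. The products are `C[C:1]([NH2:4])=O` and `O=[C:7](O)[OH:8]`. The reacting atoms C1, O8, C7 and N4 make up a ring of four atoms at the transition state.

The forecaster reasoned that a four-centre exchange of this kind would be costly. It argued that a small ring has to be closed, and, mistakenly, that each of the two carbons would be pushed toward five neighbours at once, though each would in fact have only four. The lone pairs on oxygen and nitrogen would have to reach carbonyl carbons whose leaving groups are still attached. The forecaster thought that the two carbonyl groups could take up some electron density from the incoming atoms, which should ease the cost somewhat. With no outside catalyst at hand, the forecaster expected a barrier typical of an unassisted gas-phase exchange of this type.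

On the position of the saddle point, the forecaster assumed that neither end of the exchange would be biased by its remaining substituents. It judged that the energy change should be roughly balanced, and that the reorganisation of the bonds would be symmetric. From this the forecaster concluded that the transition state would be central. For the two breaking bonds the forecaster expected similar stretched lengths. It guessed that the bond from C7 to nitrogen would be the longer of the two, since it thought nitrogen the larger atom.

The geometry comes next. The calculation locates a saddle point with a single imaginary frequency of 473i cm-1, and along the path the bonds change in one stage. The four-membered ring at that point shows 1.66 Å for C1-N4 and 1.74 Å for O8-C7 and 1.80 Å for C1-O8 and 1.54 Å for C7-N4 at the transition state. These lengths can be set against the minima: the calculation gives C1-O8 at 1.32 Å at the reactant end of the path and C7-N4 at 1.34 Å. For the two new bonds it gives C1-N4 at 1.34 Å at the product end of the path and O8-C7 at 1.30 Å.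

How far has each bond changed at the saddle point? A convention is needed here: bond orders are Wiberg bond orders in the IAO basis and charges are IAO charges, at B3LYP-D3(BJ)/def2-SVP. For the breaking pair, the bond order of C1-O8 at the transition state, 0.44, is smaller than that of C7-N4, 0.77. For the forming pair, the bond order of O8-C7 at the transition state, 0.47, is smaller than that of C1-N4, 0.66. Counted as progress, C1-O8 has covered 64% of the way to its product bond order at the transition state, and C7-N4 has covered 40% of the way to its product bond order. Over the whole ring, the four forming and breaking bonds have made 48% of their change in bond order on average, and the calculation gives a synchronicity of 0.88 at the transition state. The motion along the imaginary mode is shared unevenly among the four bonds: of the stretching of the four forming and breaking bonds in the imaginary mode, O8-C7 makes up 41%, and of the stretching of the four forming and breaking bonds in the imaginary mode, C1-O8 makes up 38%. As for the flow of charge between the molecules, partner B has given up 0.16 e of charge at the transition state.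

The energies close the account of the calculation. Their convention is stated once: what follows is electronic energy at M06-2X/def2-TZVP on geometries from B3LYP-D3(BJ)/def2-SVP in the gas phase wherever nothing else is named, with each barrier counted from the complex of the two partners. The calculation gives a reaction energy of 1.7 kcal/mol in electronic energy between the minima at the two ends of the path at M06-2X/def2-TZVP//B3LYP-D3(BJ)/def2-SVP in the gas phase. For the climb to the four-membered ring it gives a barrier of 72.9 kcal/mol in electronic energy above the complex of the two partners at M06-2X/def2-TZVP//B3LYP-D3(BJ)/def2-SVP in the gas phase.

The guesses can now be taken one by one. On the place of the saddle point along the path, the blind forecast that the transition state would be central holds: the saddle point is central. On the carbon-oxygen bond that breaks, the blind forecast of 1.88 Å for C1-O8 at the transition state came out 0.08 Å too long, which counts as a hit. On the carbon-nitrogen bond that breaks, the forecast of 1.93 Å for C7-N4 came out 0.39 Å too long. On the height of the climb, the blind forecast of 48.0 kcal/mol for the barrier in electronic energy above the complex of the two partners at M06-2X/def2-TZVP//B3LYP-D3(BJ)/def2-SVP in the gas phase came out 24.9 kcal/mol too low.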